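Which bonds have to be made and which broken to get through `C/[C:5](=[N:3]\C1CC1)[N-:7][N+:8]#[C:6]C1CCC1>>C[c:5]1[n:3](C2CC2)[c:6](C2CCC2)[n:8][n:7]1`? One bond forms, C6-N3, and it closes the ring; no bond breaks as drawn. Among the bonds that change order, with the product written in alternating bonds, C5-N3 drops to a single bond and N7-C5 rises to a double bond, while C6-N8, triple in the reactant, becomes a ring bond. The reactant carries a formal negative charge on N7 and a formal positive charge on N8; the product carries neither. The methyl group stays on C5, the cyclopropyl group on N3 and the cyclobutyl group on C6, and the ring of the product has five members: C5, N3, C6, N8 and N7.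

As drawn, from left to right, this step is a ring closure of an N-imidoyl nitrile imine to a 4H-1,2,4-triazole.

What a sceptic needs to know next is how the energies were obtained. The saddle point and the minima on both sides were optimised at B3LYP-D3(BJ)/def2-SVP, and every other level in this account is a single point on those structures. Two questions are open. How high is the barrier, and by how much does its value differ from level to level?

Any answer needs its terms: energies are given in electronic energy at B3LYP-D3(BJ)/def2-SVP in the gas phase and a barrier is counted from the reactant at its lowest located minimum, unless something else is named. For the level of the geometry, the calculation gives a 5.4 kcal/mol barrier at B3LYP-D3(BJ)/def2-SVP in the gas phase, in electronic energy, above the reactant at its lowest located minimum. The step as a whole comes out with a -54.5 kcal/mol reaction energy at B3LYP-D3(BJ)/def2-SVP in the gas phase, in electronic energy, between the reactant and the product, each at its lowest located minimum.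

What does a single point at M06-2X/6-311+G(d,p) make of these structures? It returns a 5.7 kcal/mol barrier at M06-2X/6-311+G(d,p)//B3LYP-D3(BJ)/def2-SVP in the gas phase, in electronic energy, above the reactant at its lowest located minimum. Beside that barrier stands a -59.7 kcal/mol reaction energy at M06-2X/6-311+G(d,p)//B3LYP-D3(BJ)/def2-SVP in the gas phase, in electronic energy, between the reactant and the product, each at its lowest located minimum. How far apart are the two barriers? Set against B3LYP-D3(BJ)/def2-SVP, M06-2X/6-311+G(d,p)//B3LYP-D3(BJ)/def2-SVP moves the barrier, counted from the reactant at its lowest located minimum, by 0.3 kcal/mol: the two values count as about the same; both barriers are in electronic energy in the gas phase.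

Swap the basis set and ask again: what does M06-2X/def2-TZVP give? The answer is a 6.3 kcal/mol barrier at M06-2X/def2-TZVP//B3LYP-D3(BJ)/def2-SVP in the gas phase, in electronic energy, above the reactant at its lowest located minimum. The step as a whole now carries a -58.3 kcal/mol reaction energy at M06-2X/def2-TZVP//B3LYP-D3(BJ)/def2-SVP in the gas phase, in electronic energy, between the reactant and the product, each at its lowest located minimum. The shift has to be stated as well: set against B3LYP-D3(BJ)/def2-SVP, M06-2X/def2-TZVP//B3LYP-D3(BJ)/def2-SVP moves the barrier, counted from the reactant at its lowest located minimum, by 0.9 kcal/mol: the two values count as about the same; both barriers are in electronic energy in the gas phase.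

Now a different name altogether, PBE0-D3(BJ)/def2-SVP, on the same structures. This single point yields a 5.4 kcal/mol barrier at PBE0-D3(BJ)/def2-SVP//B3LYP-D3(BJ)/def2-SVP in the gas phase, in electronic energy, above the reactant at its lowest located minimum. For the step as a whole it yields a -60.0 kcal/mol reaction energy at PBE0-D3(BJ)/def2-SVP//B3LYP-D3(BJ)/def2-SVP in the gas phase, in electronic energy, between the reactant and the product, each at its lowest located minimum. What is the distance from the geometry's own level? Set against B3LYP-D3(BJ)/def2-SVP, PBE0-D3(BJ)/def2-SVP//B3LYP-D3(BJ)/def2-SVP moves the barrier, counted from the reactant at its lowest located minimum, by 0.0 kcal/mol: the two values count as about the same; both barriers are in electronic energy in the gas phase.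

The same question goes to PBE0-D3(BJ)/def2-TZVP. There the calculation has a 4.9 kcal/mol barrier at PBE0-D3(BJ)/def2-TZVP//B3LYP-D3(BJ)/def2-SVP in the gas phase, in electronic energy, above the reactant at its lowest located minimum. Its figure for the whole step is a -58.8 kcal/mol reaction energy at PBE0-D3(BJ)/def2-TZVP//B3LYP-D3(BJ)/def2-SVP in the gas phase, in electronic energy, between the reactant and the product, each at its lowest located minimum. And the shift? Set against B3LYP-D3(BJ)/def2-SVP, PBE0-D3(BJ)/def2-TZVP//B3LYP-D3(BJ)/def2-SVP moves the barrier, counted from the reactant at its lowest located minimum, by 0.5 kcal/mol: the two values count as about the same; both barriers are in electronic energy in the gas phase.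

One level remains to be asked, ωB97X-D/def2-SVP. Its single point brings a 5.4 kcal/mol barrier at ωB97X-D/def2-SVP//B3LYP-D3(BJ)/def2-SVP in the gas phase, in electronic energy, above the reactant at its lowest located minimum. Reactant and product stand apart by a -62.6 kcal/mol reaction energy at ωB97X-D/def2-SVP//B3LYP-D3(BJ)/def2-SVP in the gas phase, in electronic energy, between the reactant and the product, each at its lowest located minimum. The last check is the shift: set against B3LYP-D3(BJ)/def2-SVP, ωB97X-D/def2-SVP//B3LYP-D3(BJ)/def2-SVP moves the barrier, counted from the reactant at its lowest located minimum, by 0.0 kcal/mol: the two values count as about the same; both barriers are in electronic energy in the gas phase.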